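`FC(F)(F)O[C@@H:9]1[CH:1]=[CH:8][CH:5]=[CH:3]1`

I start with the bonds. H9-C9 breaks. H9-C3 forms. That is the whole traffic in atoms: one hydrogen leaves the carbon it sits on and lands on the ring carbon next door.

Let me read the starting structure, `FC(F)(F)O[C@@H:9]1[CH:1]=[CH:8][CH:5]=[CH:3]1`. C9 carries the trifluoromethoxy group and H9. It is the only saturated carbon of a five-membered ring. The ring runs C9, C1, C8, C5, C3 and back to C9. C1-C8 is drawn double. C5-C3 is drawn double. C3 is bonded directly to C9, so the hydrogen moves between neighbours.

Now the double bonds have to move along with it. C3 takes up H9 and becomes the saturated carbon. C5-C3 drops to a single bond. C8-C5 rises to a double bond. C1-C8 drops to a single bond. C9-C1 rises to a double bond. I check the result against `FC(F)(F)O[C:9]1=[CH:1][CH:8]=[CH:5][CH2:3]1`. The oxygen now stands on a carbon of the diene, and the methylene sits at C3. Same ring, same atoms, hydrogen shifted by one position.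

So the step is clear from the drawing. What is open is the energy. How high is the saddle point for this hydrogen shift? On which side of the reactant does the product lie? And how does the answer read when the level is changed while the structures are kept?

I fix the convention before any number: the level is B3LYP-D3(BJ)/def2-SVP in the gas phase and the energies are given in electronic energy, unless something else is named; a barrier is counted from the reactant at its lowest located minimum.

For the geometry's own level I note a 25.5 kcal/mol barrier in electronic energy above the reactant at its lowest located minimum at B3LYP-D3(BJ)/def2-SVP in the gas phase. For the product side I note a reaction energy in electronic energy between the separate, relaxed molecules of the two sides at B3LYP-D3(BJ)/def2-SVP in the gas phase that comes to -5.8 kcal/mol.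

Now the other levels, as single points. I keep the small basis set and change the functional. Set against B3LYP-D3(BJ)/def2-SVP, PBE0-D3(BJ)/def2-SVP//B3LYP-D3(BJ)/def2-SVP lowers the barrier, counted from the reactant at its lowest located minimum, by 3.3 kcal/mol, both in electronic energy in the gas phase. The product side here has a reaction energy in electronic energy between the separate, relaxed molecules of the two sides at PBE0-D3(BJ)/def2-SVP//B3LYP-D3(BJ)/def2-SVP in the gas phase that comes to -6.8 kcal/mol.

Next I turn to the range-separated family, one basis set and then the other. Set against B3LYP-D3(BJ)/def2-SVP, ωB97X-D/6-311+G(d,p)//B3LYP-D3(BJ)/def2-SVP raises the barrier, counted from the reactant at its lowest located minimum, by 1.6 kcal/mol, both in electronic energy in the gas phase. Set against B3LYP-D3(BJ)/def2-SVP, ωB97X-D/def2-TZVP//B3LYP-D3(BJ)/def2-SVP moves the barrier, counted from the reactant at its lowest located minimum, by 0.8 kcal/mol, which counts as about the same, both in electronic energy in the gas phase.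

One level remains. Set against B3LYP-D3(BJ)/def2-SVP, ωB97M-V/def2-TZVP//B3LYP-D3(BJ)/def2-SVP raises the barrier, counted from the reactant at its lowest located minimum, by 1.2 kcal/mol, both in electronic energy in the gas phase.

I want all the barriers of this one hydrogen shift side by side: keeping the structures of the saddle point and of the minima on both sides as B3LYP-D3(BJ)/def2-SVP gave them, the barrier in electronic energy above the reactant at its lowest located minimum in the gas phase is 25.5 kcal/mol at B3LYP-D3(BJ)/def2-SVP, 22.2 kcal/mol at PBE0-D3(BJ)/def2-SVP, 26.7 kcal/mol at ωB97M-V/def2-TZVP, 27.1 kcal/mol at ωB97X-D/6-311+G(d,p) and 26.3 kcal/mol at ωB97X-D/def2-TZVP.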